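`C/[N+:2]([CH2-:1])=[CH:8]/C#N.C1CC1[CH:6]=[CH2:4]`

Let us begin with what stays the same in both reactions. The partner `[CH2-:1]/[N+:2](C)=[CH:8]\C#N` comes in unchanged each time: a methylene end, C1, on N2, and N2 double-bonded to C8, which carries the cyano group. The other partner always brings a carbon-carbon double bond between C6 and C4, and C4 is a plain methylene end. Two bonds form, C8-C6 and C1-C4, and C6-C4 and N2-C8 each drop to a single bond. Each product is a five-membered ring holding one nitrogen. On the board we write `C/[N+:2]([CH2-:1])=[CH:8]/C#N.C1CC1[CH:6]=[CH2:4]>>C[N:2]1[CH2:1][CH2:4][C@@H:6](C2CC2)[C@@H:8]1C#N` for one reaction and `C/[N+:2]([CH2-:1])=[CH:8]/C#N.O=C(C(F)(F)F)[CH:6]=[CH2:4]>>C[N:2]1[CH2:1][CH2:4][C@@H:6](C(=O)C(F)(F)F)[C@@H:8]1C#N` for the other.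

What we change is one group, the one on C6: a cyclopropyl group in `[CH2:4]=[CH:6]C1CC1`, a trifluoroacetyl group in `[CH2:4]=[CH:6]C(=O)C(F)(F)F`. It stands directly on a reacting atom, the atom that takes the new bond to C8, and one atom along from C4. Everything else on the board stays as it is.

What does this one swap do to the barrier? How long is each new bond at each transition state? What charge sits on the two carbons of the double bond?

Let us fix our terms for the energies: unless something else is named, an energy here is an electronic energy at ωB97M-V/def2-TZVP on geometries from B3LYP-D3(BJ)/def2-SVP in the gas phase, and a barrier is counted from the separated molecules. Setting the two members side by side in the calculation, from the cyclopropyl member to the trifluoroacetyl member the barrier in electronic energy above the separated molecules at ωB97M-V/def2-TZVP//B3LYP-D3(BJ)/def2-SVP in the gas phase goes down by 13.1 kcal/mol, from 3.7 kcal/mol to -9.4 kcal/mol.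

Now we look at the transition states, and we need a convention for them too: the charges are IAO charges and the bond orders are of Wiberg's kind, in the IAO basis, at B3LYP-D3(BJ)/def2-SVP. As for the position on the path, the transition state is early in both members.

The group stands on C6. The next bond to ask about is C8-C6, the one that touches C6 directly. In the optimised structures, C8-C6 at the transition state of the cyclopropyl member, 2.54 Å, is shorter than that bond at the transition state of the trifluoroacetyl member, 2.77 Å. Then we go to the other end of the double bond and ask the same of C1-C4. Here the calculation has C1-C4 at the transition state of the cyclopropyl member, 2.26 Å, is shorter than that bond at the transition state of the trifluoroacetyl member, 2.37 Å. Within each member the two distances can be set side by side: C8-C6 at the transition state of the cyclopropyl member, 2.54 Å, is longer than C1-C4, 2.26 Å, and C8-C6 at the transition state of the trifluoroacetyl member, 2.77 Å, is longer than C1-C4, 2.37 Å.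

Now the charges. We start at the atom that carries the group, where the charge on C6 at the transition state of the cyclopropyl member, -0.13 e, is more positive than that at the transition state of the trifluoroacetyl member, -0.22 e. One atom along, at the methylene end of the double bond, the charge on C4 at the transition state of the trifluoroacetyl member, -0.24 e, is more positive than that at the transition state of the cyclopropyl member, -0.32 e. What of the two reacting carbons of the other partner? The two members are about the same in the charge on C8 and the charge on C1, all at the transition state.

Where does each step end, once the ring is closed? In the calculation, the reaction energy in electronic energy between the separate, relaxed molecules of the two sides at ωB97M-V/def2-TZVP//B3LYP-D3(BJ)/def2-SVP in the gas phase for the cyclopropyl member, -64.1 kcal/mol, is lower than that for the trifluoroacetyl member, -62.4 kcal/mol.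

Does the charge on C4 go along with the barrier in this pair?

In this pair the lower barrier in electronic energy above the separated molecules at ωB97M-V/def2-TZVP//B3LYP-D3(BJ)/def2-SVP in the gas phase goes with the less negative charge on C4 at the transition state.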